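`N[CH:5]=[O:8].C=[C:1](N)[NH2:4]`

Groups at the reacting atoms, as drawn. In formamide, C5 carries an amino group and one hydrogen and is double-bonded to O8. The other molecule is an ethene with two amino groups on the same carbon: C1 has a methylene end on its double bond, the amino group N4 and a second, unlabelled amino group. The step as drawn is `N[CH:5]=[O:8].C=[C:1](N)[NH2:4]>>C=[C:1](N)[O:8][CH:5](N)[NH2:4]`. By its class are meant the steps of two public data sets, computed anew, that share its pattern of bonds formed, broken and changed in order between the same elements.

The pattern of bonds leaves open what sits around the reacting atoms, so that goes in the notes here. Both reacting carbons carry a spectator amino group, the one on C5 and the one on C1. C5 also keeps its hydrogen, and C1 keeps its methylene end with the carbon-carbon double bond intact. O8 has no other neighbour in formamide.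

Now the changes. Two bonds form, C5-N4 and C1-O8. One bond breaks, C1-N4. C5-O8 drops to a single bond. Nitrogen N4 passes from C1 to C5 with both of its hydrogens, and no hydrogen changes its atom anywhere in the step. At the saddle point the reacting atoms form a ring of four atoms, running C1, N4, C5, O8 and back to C1.

In the product, O8 bridges C1 and C5 through its new bond to C1. C1 now bears the methylene end, one amino group and O8, and C5 bears one hydrogen, two amino groups and O8.

Gas phase, electronic energies, barriers from the separated molecules; the geometries come from B3LYP-D3(BJ)/def2-SVP. -4.8 kcal/mol: by so much this step's barrier moves from B3LYP/def2-SVP, 65.9 kcal/mol, to B3LYP-D3(BJ)/def2-SVP, 61.1 kcal/mol. In its class, 121 steps computed alike, the same change comes to -5.4 kcal/mol in the median and to between -7.3 kcal/mol and -4.1 kcal/mol in eight of ten: this step lies inside that span. For a next step of this class computed alike: add the class's median to the barrier at B3LYP/def2-SVP and allow for 1.9 kcal/mol: in eight of ten or more of these steps the sum lay that near the barrier at B3LYP-D3(BJ)/def2-SVP. For this step too the sum came within the allowance: 60.5 kcal/mol, 0.6 kcal/mol from its barrier at B3LYP-D3(BJ)/def2-SVP; taken as it is, the barrier at B3LYP/def2-SVP misses that at B3LYP-D3(BJ)/def2-SVP by 4.8 kcal/mol; this step is one of the 121 steps counted.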